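Imagine you are the forecaster. You can see the structures, the bonds that change, the level and the medium, and you cannot see a single number from the calculation. The reaction in front of you is `C/[N+:5]([CH2-:4])=[CH:3]\[C:2](C)=O.CCOC(=O)[C:8]#[CH:1]>>CCOC(=O)[C:8]1=[CH:1][CH2:4][N:5](C)[C@@H:3]1[C:2](C)=O`.

The step drawn here, read from left to right, is a 1,3-dipolar cycloaddition of an azomethine ylide to an alkyne.

Partner A is `[CH2-:4]/[N+:5](C)=[CH:3]/[C:2](C)=O`, which bears C2, C3, C4 and N5, and partner B is `[CH:1]#[C:8]C(=O)OCC`, which bears C1 and C8. Read the labels with me. In partner A, N5 carries a methyl group and a formal positive charge, and it links C4, a methylene end with a formal negative charge, to C3. The acetyl group sits on C3 through C2. In partner B, C1 is the terminal carbon of the triple bond, and C8 carries the ester group. Which bonds must form? C3-C8 and C4-C1. The product holds a five-membered ring.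

What would you say from that alone? The forecaster reasoned that the ylide would be very reactive and that the alkyne would be strongly activated. The forecaster expected a barrier that would stay positive above the separated molecules. The forecaster reasoned that closing the ring would release a great deal of energy and that this would push the transition state early. And the two new bonds? The forecaster reasoned that C4-C1 would join the most nucleophilic ylide carbon to the most electrophilic alkyne carbon. It expected C3-C8 to be the longer of the two at the transition state, since that bond would link two carbons that each carry a carbonyl group.

Now open the calculation. Here the level is ωB97M-V/def2-TZVP//B3LYP-D3(BJ)/def2-SVP in the gas phase, energies are told in electronic energy and a barrier is measured from the separated molecules, save where something else is named. For the whole step you get a -81.3 kcal/mol reaction energy at ωB97M-V/def2-TZVP//B3LYP-D3(BJ)/def2-SVP in the gas phase, in electronic energy, between the separate, relaxed molecules of the two sides.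

How high is the top of the path? Starting from the bound pair, the climb comes out as a barrier of 6.6 kcal/mol at ωB97M-V/def2-TZVP//B3LYP-D3(BJ)/def2-SVP in the gas phase, in electronic energy, above the complex of the two partners. The same saddle point, taken from the other starting point, gives a barrier of -2.9 kcal/mol at ωB97M-V/def2-TZVP//B3LYP-D3(BJ)/def2-SVP in the gas phase, in electronic energy, above the separated molecules. The blind forecast of 5.0 kcal/mol for the barrier in electronic energy above the separated molecules at ωB97M-V/def2-TZVP//B3LYP-D3(BJ)/def2-SVP in the gas phase proved 7.9 kcal/mol too high.

Counted from the separated molecules this barrier is negative: the two first bind to a complex 9.5 kcal/mol below them, and the saddle point still lies below where they started.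

Which orbitals meet across the narrow gap? The gap from the HOMO of partner B to the LUMO of partner A at B3LYP-D3(BJ)/def2-SVP, 6.3 eV, is larger than the gap from the HOMO of partner A to the LUMO of partner B at B3LYP-D3(BJ)/def2-SVP, 3.9 eV. And what does reaching the saddle point cost each partner? The electronic distortion energy of partner A at B3LYP-D3(BJ)/def2-SVP in the gas phase, 5.7 kcal/mol, and that of partner B, 6.1 kcal/mol, are about the same. Against those costs stands an electronic interaction energy of -20.4 kcal/mol between the two distorted partners at the transition state at B3LYP-D3(BJ)/def2-SVP in the gas phase.

Turn next to the geometry of that saddle point. The optimised structure has C4-C1 at 2.26 Å at the transition state. The forecast of 2.20 Å for C4-C1 proved 0.06 Å too short, which counts as a hit. For the other forming bond, the calculation has C3-C8 at 2.70 Å. The forecast of 2.60 Å for C3-C8 proved 0.10 Å too short, which counts as a hit.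

How far have the bonds come at this point? Bond orders are Wiberg bond orders in the IAO basis and charges are IAO charges, at B3LYP-D3(BJ)/def2-SVP. The path has a single stage. At the saddle point you read C3-C8 with a bond order of 0.13 at the transition state and C4-C1 with a bond order of 0.29. Among the bonds already present, you find C8-C1 with a bond order of 2.56, C3-C2 with a bond order of 1.15 and C4-N5 with a bond order of 1.38. And the charge between the partners? Partner A has given up 0.18 e of charge at the transition state, and partner B has taken up 0.18 e of charge at the transition state. Put the forming bonds on a scale from start to finish: C3-C8 has made 11% of its change in bond order at the transition state, and C4-C1 has made 26% of its change in bond order. On average the two forming bonds stand at 19% of their change in bond order. The blind forecast that the transition state would be early holds: this is an early transition state.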